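In the diene `CS(=O)(=O)/[CH:2]=[CH:5]/[CH:6]=[CH2:4]` the methylsulfonyl group stands on the terminal carbon C2, and the other terminus, C4, carries only hydrogens. In the dienophile `NC(=O)[CH:8]=[CH2:7]` the amide group stands on C8, and its neighbour C7 is a methylene end. Each diene terminus must gain one new bond, and each can reach either alkene carbon of the dienophile. Two pairings of the termini are therefore open. In the meta pairing, C4-C8 forms and C2-C7 forms, and C7 lies between the two substituted carbons in the new ring. In the ortho pairing, C4-C7 forms and C2-C8 forms, and C2 and C8 become ring neighbours. Both pairings close a six-membered ring. In each of them C6-C5 rises to a double bond, while C4-C6 and C5-C2 drop to single bonds. The alkene bond of the dienophile drops to a single bond as well. Each pairing also has an endo and an exo form, and the two products of a pairing differ in the relative configuration of C2 and C8. The endo meta path leads to `CS(=O)(=O)[C@@H]1C=CC[C@H](C(N)=O)C1`, the exo ortho path to `CS(=O)(=O)[C@H]1C=CCC[C@@H]1C(N)=O`, the endo ortho path to `CS(=O)(=O)[C@@H]1C=CCC[C@@H]1C(N)=O` and the exo meta path to `CS(=O)(=O)[C@H]1C=CC[C@H](C(N)=O)C1`.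

Three questions are open. What separates the reacting carbons at each transition state? How high is each barrier? And what happens to the charge on C2, the carbon that bears the methylsulfonyl group?

In all four transition states the reacting atoms form a ring of six atoms, and the diene is s-cis in every case. The charges are IAO charges and the bond orders are of Wiberg's kind, in the IAO basis, at B3LYP-D3(BJ)/def2-SVP. The transition state is early in all four paths. Starting with the meta pairing, C2-C7 at the transition state of the endo meta path, 2.18 Å, is shorter than C4-C8, 2.36 Å. The exo ortho path brings the other pair of new bonds, and there C4-C7 at the transition state of the exo ortho path, 2.07 Å, is shorter than C2-C8, 2.44 Å. In the optimised structure of its endo partner, C4-C7 at the transition state of the endo ortho path, 2.11 Å, is shorter than C2-C8, 2.41 Å. Back in the meta pairing, C2-C7 at the transition state of the exo meta path, 2.14 Å, is shorter than C4-C8, 2.37 Å.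

Now the heights. What follows is electronic energy at ωB97M-V/def2-TZVP on geometries from B3LYP-D3(BJ)/def2-SVP in the gas phase wherever nothing else is named, with each barrier counted from the separated molecules. In rising order of the barrier in electronic energy above the separated molecules at ωB97M-V/def2-TZVP//B3LYP-D3(BJ)/def2-SVP in the gas phase: the endo ortho path, 11.9 kcal/mol, and the exo ortho path, 12.7 kcal/mol, about the same; the exo meta path, 15.5 kcal/mol; the endo meta path, 18.0 kcal/mol. For the two ortho paths, the barrier in electronic energy above the separated molecules at ωB97M-V/def2-TZVP//B3LYP-D3(BJ)/def2-SVP in the gas phase of the endo ortho path and that of the exo ortho path lie 0.8 kcal/mol apart, which counts as about the same. The endo ortho path and the exo ortho path lie too close to name a winner. Within the endo pair, the barrier in electronic energy above the separated molecules at ωB97M-V/def2-TZVP//B3LYP-D3(BJ)/def2-SVP in the gas phase of the endo ortho path lies 6.1 kcal/mol below that of the endo meta path. Across the two pairings, the barrier in electronic energy above the separated molecules at ωB97M-V/def2-TZVP//B3LYP-D3(BJ)/def2-SVP in the gas phase of the endo ortho path lies 3.6 kcal/mol below that of the exo meta path.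

What charges do the reacting carbons carry at these transition states? On the dienophile side, the endo meta path has a charge of -0.19 e on C8 at the transition state of the endo meta path and a charge of -0.23 e on C7. The endo ortho path has a charge of -0.17 e on C8 at the transition state of the endo ortho path and a charge of -0.25 e on C7. Turning to the substituted terminus of the diene, in rising order of the charge on C2 at the transition state: the endo ortho path, -0.39 e, and the exo ortho path, -0.39 e, about the same; the endo meta path, -0.35 e, and the exo meta path, -0.35 e, about the same.

Does the charge on C2 at the transition state go along with the barrier here?

Among the four paths, in every pair that differs in both, the lower barrier in electronic energy above the separated molecules at ωB97M-V/def2-TZVP//B3LYP-D3(BJ)/def2-SVP in the gas phase goes with the more negative charge on C2 at the transition state; in one further pair the barrier differs though that charge does not.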